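Look at the board with me. `CC(=O)[N:7]=[C:12]=O.[H]/N=[CH:8]\N>>[H]/N=[C:8](\N)[C:12](=O)[NH:7]C(C)=O` is the first reaction, and `C=[C:9](N)[CH:13]=[C:5]=O.[O:2]=[CH2:10]>>C=[C:9](N)[C:5](=O)[CH:13]1[O:2][CH2:10]1` is the second reaction.

Start with the first reaction and read it atom by atom. What goes in? On one side you have `CC(=O)[N:7]=[C:12]=O`, acetyl isocyanate. A methyl group sits on a carbonyl carbon, that carbonyl carbon is bonded to N7, N7 is doubly bonded to C12, and C12 is doubly bonded to an oxygen atom. So C12 carries two double bonds and no hydrogen. On the other side you have `[H]/N=[CH:8]\N`, formamidine. Its central atom is C8, and C8 bears three things: an imine nitrogen with its own hydrogen, an amino group, and H8. H8 is the one hydrogen on carbon in that molecule.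

Now go through the bonds. Two bonds form and one breaks. C12-C8 forms, and it links the two molecules, carbon to carbon. N7-H8 forms as well, and C8-H8 breaks, so H8 begins on carbon and ends on nitrogen. N7-C12 drops to a single bond. At the transition state the reacting atoms, C8, C12, N7 and H8, form a ring of four atoms.

What stands on the right is `[H]/N=[C:8](\N)[C:12](=O)[NH:7]C(C)=O`. C12 is now a carbonyl carbon with single bonds to C8 and to N7. N7 holds the former H8 and the acetyl group, so it sits between two carbonyl carbons. C8 has kept its imine nitrogen and its amino group, and in place of H8 it now holds C12. The product is an open chain with no ring in it, one molecule where two stood at the start.

The level is ωB97M-V/def2-TZVP on geometries from B3LYP-D3(BJ)/def2-SVP in the gas phase throughout; each barrier is counted from the separated molecules. A frequency calculation at B3LYP-D3(BJ)/def2-SVP gives the zero-point and thermal terms; the temperature is 298.15 K. The first reaction's barrier in kcal/mol: electronic energy 68.8; with zero-point energy 66.2; enthalpy 65.8; free energy (harmonic, 1 atm) 77.7; free energy (low modes after Grimme, 1 M) 76.5.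

Now the second reaction, read the same way. One partner is `C=[C:9](N)[CH:13]=[C:5]=O`, a ketene. C5 is doubly bonded to an oxygen atom and doubly bonded to C13, so C5 carries two double bonds and no hydrogen. C13 holds one hydrogen and is singly bonded to C9. C9 bears an amino group and a double bond to a terminal methylene. The other partner is `[O:2]=[CH2:10]`, formaldehyde, with O2 doubly bonded to C10 and two hydrogens on C10.

Count the changes here: three bonds form, one breaks, and two drop to single bonds. C5-C9 forms and C13-C9 breaks, so the unit that holds the amino group and the methylene moves from C13 over to C5. C13-C10 forms, and C13-O2 forms. C10-O2 drops to a single bond. C13-C5 drops to a single bond as well.

On the right you find `C=[C:9](N)[C:5](=O)[CH:13]1[O:2][CH2:10]1`. C13, O2 and C10 now make a ring of three atoms, an epoxide. C5 is a carbonyl carbon with single bonds to C9 and to C13, so the product is a ketone with the unit around C9 on one side and the epoxide on the other. The amino group and the double bond to the methylene stand on both sides of the arrow. Every hydrogen in the drawing stays on the atom that held it.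

The second reaction's barrier in kcal/mol: electronic energy 68.2; with zero-point energy 68.5; enthalpy 68.0; free energy (harmonic, 1 atm) 78.6; free energy (low modes after Grimme, 1 M) 77.2.

Count the molecules in each drawing: two on the left, one on the right. Moving the standard state from 1 atm to 1 M lowers both free-energy barriers by 1.9 kcal/mol at 298.15 K (RT ln 24.46): in each reaction two molecules become one saddle point. The low modes' treatment after Grimme moves the first reaction's barrier by about +0.6 and the second's by about +0.6 kcal/mol in the last step, apart from the standard state.

Lay the drawings next to each other and read them for likeness. The isocyanate and the ketene each end in a carbon with two double bonds, one of them to oxygen. In the first reaction that carbon is C12, and its other double bond goes to N7. In the second reaction it is C5, and its other double bond goes to C13. Each of these carbons ends as a carbonyl carbon with its oxygen still on it, and each takes up a new bond to carbon.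

The differences are plain on the board too. The formamidine brings two nitrogen atoms, and the formaldehyde brings one oxygen atom. Four bonds change in the first reaction and six in the second. The first reaction gives an open chain, and the second gives a ring of three atoms. In the first reaction the new carbon-carbon bond joins the two molecules. In the second reaction C5-C9 stays inside the ketene, and the formaldehyde is taken up at C13. C8-H8 is the one bond that breaks where the isocyanate meets the formamidine, and it ends at a hydrogen. C13-C9 is the one bond that breaks where the ketene meets the formaldehyde, and it has carbon at both ends.

Read across both drawings, one or more of the bonds that form or break in the first reaction end at a hydrogen atom, in the second reaction none does; both start from two molecules and end as one; the two are paired because their electronic barriers lie within 5.0 kcal/mol, their heavy atoms within three, they share no molecule and are not of one class. In electronic energy and in free energy (low modes after Grimme, 1 M) alike the two barriers lie within 1.0 kcal/mol of each other. Step by step, the first reaction's barrier less the second's changes by -2.9 with zero-point energy, by +0.1 on the way to enthalpy, by +1.3 on the way to free energy and by +0.2 kcal/mol in the last step: together -1.3 kcal/mol, from +0.6 kcal/mol in electronic energy to -0.7 kcal/mol in free energy (low modes after Grimme, 1 M); a plus raises the first reaction's barrier against the second's. Of the four steps zero-point energy moves the gap most; among pairs of this kind (a hydrogen at the changing bonds in one reaction alone; both from two molecules to one) drawn as this one is, computed alike, in which one step leads at all, it is that step in 57 of every 100; zero-point energy and the step to free energy pull against each other. Adding zero-point energy moves the first reaction's barrier by -2.6 and the second reaction's by +0.3 kcal/mol: the first reaction's step is the lower by 2.9 kcal/mol.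

On the formamidine, C8-H8 sits at the carbon between the two nitrogen atoms. In the calculation, above 2,500 cm-1 the first reaction has seven modes in the two separate molecules and six at the saddle point, the second seven and seven; in both the first count equals the number of bonds to hydrogen atoms; the first reaction has one such mode fewer at its saddle point and one bond to hydrogen that breaks, C8-H8; the second reaction has none fewer and none that breaks. With the bonds to hydrogen sorted from everything else, the first reaction's zero-point step has -4.5 from the modes above 2,500 cm-1 and +1.9 kcal/mol from all other modes together, the second's 0.0 and +0.3 kcal/mol: the part of the modes above 2,500 cm-1 is the lower in the first reaction, by 4.5 kcal/mol. For our pair, which has one hydrogen among the changing bonds on the formamidine side, the zero-point step is the lower where a hydrogen is among the atoms whose bonds form or break, as in 67 of 100 pairs of this kind; here every pair of the kind is counted, whichever step leads, and only the two zero-point steps are compared. The modes above 2,500 cm-1 are the stretches of the bonds to hydrogen; in the first reaction the hydrogen whose bond breaks has no such stretch at the saddle point, and that stretch's zero-point energy comes off the barrier; of the 4.5 kcal/mol that the modes above 2,500 cm-1 put between the two zero-point steps, all other modes together take back 1.6 kcal/mol.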